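Start with what is on the page. The first member, atom labels included, is `FC(F)[CH2:4][OH:8].C/[CH:2]=[N:5]/C>>FC(F)[CH:4]=[O:8].C[CH2:2][NH:5]C`. The second member uses the same imine, `C/[CH:2]=[N:5]/C`, with a different alcohol, `[OH:8][CH2:4]c1ccc(Br)cc1`. On the imine, C2 carries a methyl group and N5 carries another, in both members. On the alcohol, C4 carries O8 and H4, and O8 carries H8. Two bonds form and two break: H4-C2 and H8-N5 form, H4-C4 and O8-H8 break. C4-O8 rises to a double bond and C2-N5 drops to a single bond, which leaves an aldehyde and an amine.

The one change sits on C4 itself, an atom that gives up H4: a difluoromethyl group in one member, a 4-bromophenyl group in the other. The bromine sits para on the ring and is bonded to no reacting atom. The imine partner stays the same throughout.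

The forecaster reasoned that H4 would leave C4 with its electron pair and that this departure would govern the barrier. An aryl ring should conjugate with the forming carbonyl and spread the charge building at C4. The two fluorines would pull electron density out of C4 and should make H4 harder to release. The hydroxyl of the fluorinated alcohol should be more acidic, but the forecaster judged this help secondary. The forecaster expected the 4-bromophenyl member to have the lower barrier, and it expected a clear gap between the two.

Unless something else is named, an energy here is an electronic energy at ωB97M-V/def2-TZVP on geometries from B3LYP-D3(BJ)/def2-SVP in the gas phase, and a barrier is counted from the separated molecules. The blind forecast that the 4-bromophenyl member would have the lower barrier holds: the barrier in electronic energy above the separated molecules at ωB97M-V/def2-TZVP//B3LYP-D3(BJ)/def2-SVP in the gas phase for the difluoromethyl member, 28.2 kcal/mol, is higher than that for the 4-bromophenyl member, 26.5 kcal/mol. As for the gap between the two members, the barrier in electronic energy above the separated molecules at ωB97M-V/def2-TZVP//B3LYP-D3(BJ)/def2-SVP in the gas phase of the 4-bromophenyl member lies 1.7 kcal/mol below that of the difluoromethyl member. The blind forecast of 5.0 kcal/mol for the gap by which the 4-bromophenyl member would lie below the other, both barriers taken in electronic energy above the separated molecules at ωB97M-V/def2-TZVP//B3LYP-D3(BJ)/def2-SVP in the gas phase, came out 3.3 kcal/mol too large. The geometry level has its own pair of barriers: the barrier in electronic energy above the separated molecules at B3LYP-D3(BJ)/def2-SVP in the gas phase for the difluoromethyl member, 17.1 kcal/mol, and that for the 4-bromophenyl member, 16.1 kcal/mol, are about the same.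

Next, the transition states themselves. Bond orders are Wiberg bond orders in the IAO basis, at B3LYP-D3(BJ)/def2-SVP. The transition state is central in both members. The group sits on C4. The bonds to ask about now are H4-C4 and H4-C2, the two that hold H4 in transit. The two members are about the same in the H4-C2 distance, the H4-C4 distance, the share of its change in bond order that H4-C2 has made and the share of its change in bond order that H4-C4 has made, all at the transition state. Within each member, at the transition state of the difluoromethyl member, H4-C4 and H4-C2 are about equally far along, and at the transition state of the 4-bromophenyl member, H4-C4 and H4-C2 are about equally far along.

That leaves H8, moving between O8 and N5. Take the O8-H8 distance: O8-H8 at the transition state of the 4-bromophenyl member, 1.39 Å, is shorter than that bond at the transition state of the difluoromethyl member, 1.52 Å. In bond order, the share of its change in bond order that O8-H8 has made at the transition state of the difluoromethyl member, 75%, is larger than that at the transition state of the 4-bromophenyl member, 64%. Then comes H8-N5, where H8-N5 at the transition state of the difluoromethyl member, 1.09 Å, is shorter than that bond at the transition state of the 4-bromophenyl member, 1.14 Å. On the bond-order side, the share of its change in bond order that H8-N5 has made at the transition state of the 4-bromophenyl member, 62%, is smaller than that at the transition state of the difluoromethyl member, 73%. Within each member, O8-H8 and H8-N5 are about equally far along at the transition state of the difluoromethyl member, and O8-H8 and H8-N5 are about equally far along at the transition state of the 4-bromophenyl member. Set against the transfer of H4, O8-H8 is further along than H4-C4 at the transition state of the difluoromethyl member, and at the transition state of the 4-bromophenyl member, H4-C4 is less advanced than O8-H8.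

Now the end of the step: the reaction energy in electronic energy between the separate, relaxed molecules of the two sides at ωB97M-V/def2-TZVP//B3LYP-D3(BJ)/def2-SVP in the gas phase for the difluoromethyl member, 5.1 kcal/mol, is higher than that for the 4-bromophenyl member, -6.0 kcal/mol.

And the O8-H8 distance at the transition state, how does it go with the barrier in this pair?

In this pair the lower barrier in electronic energy above the separated molecules at ωB97M-V/def2-TZVP//B3LYP-D3(BJ)/def2-SVP in the gas phase goes with the shorter O8-H8 distance at the transition state.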